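What do the drawings show for certain? Both reactants, `O=[C:5]1[CH:7]=[C:6](c2ccncc2)[C@@H:8]1F` and `O=[C:5]1[CH:7]=[C:6](OC(F)(F)F)[C@H:8]1F`, are four-membered rings. C5 carries the carbonyl oxygen, C8 carries a fluorine, and C6 carries the group that varies: 4-pyridyl in one member, trifluoromethoxy in the other. Which bonds must change? C5-C8 breaks, C5-C7 rises to a double bond, C6-C8 rises to a double bond and C7-C6 drops to a single bond, giving `O=[C:5]=[CH:7]/[C:6](=[CH:8]\F)c1ccncc1` and `O=[C:5]=[CH:7]/[C:6](=[CH:8]\F)OC(F)(F)F`. The varied group stands on C6, an atom bonded to C8, and C8 is one end of the breaking bond.

What might such a group do? The forecaster reasoned that the oxygen lone pair of the trifluoromethoxy group would stabilise the closed ring and that this support would be partly lost as the ring opened. The forecaster expected the 4-pyridyl group to gain delocalisation as the skeleton flattened in the transition state, and it reasoned that this electron-poor ring would ease the breaking of C5-C8. The forecaster concluded that the 4-pyridyl member would have the lower barrier, and it guessed a figure for the gap.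

What follows is electronic energy at ωB97M-V/def2-TZVP on geometries from B3LYP-D3(BJ)/def2-SVP in the gas phase wherever nothing else is named, with each barrier counted from the reactant at its lowest located minimum. The blind forecast that the 4-pyridyl member would have the lower barrier does not hold: the barrier in electronic energy above the reactant at its lowest located minimum at ωB97M-V/def2-TZVP//B3LYP-D3(BJ)/def2-SVP in the gas phase for the trifluoromethoxy member, 34.5 kcal/mol, is lower than that for the 4-pyridyl member, 36.9 kcal/mol. As for the figure, the blind forecast of 1.5 kcal/mol for the gap by which the 4-pyridyl member would lie below the other, both barriers taken in electronic energy above the reactant at its lowest located minimum at ωB97M-V/def2-TZVP//B3LYP-D3(BJ)/def2-SVP in the gas phase, came out 3.9 kcal/mol too large.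

What is the effect of the change, counted from one member to the other? In the calculation, the barrier in electronic energy above the reactant at its lowest located minimum at ωB97M-V/def2-TZVP//B3LYP-D3(BJ)/def2-SVP in the gas phase of the trifluoromethoxy member lies 2.4 kcal/mol below that of the 4-pyridyl member.

What has to be known about the two transition states? The bond orders are of Wiberg's kind, in the IAO basis, at B3LYP-D3(BJ)/def2-SVP. The transition state is central in both members. How long is the breaking bond in each? C5-C8 at the transition state of the 4-pyridyl member, 2.10 Å, and that bond at the transition state of the trifluoromethoxy member, 2.12 Å, are about the same.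

Where does each step end? The reaction energy in electronic energy between the separate, relaxed molecules of the two sides at ωB97M-V/def2-TZVP//B3LYP-D3(BJ)/def2-SVP in the gas phase for the 4-pyridyl member, -1.3 kcal/mol, is lower than that for the trifluoromethoxy member, 1.6 kcal/mol.

And the barriers at the geometry's own level? The barrier in electronic energy above the reactant at its lowest located minimum at B3LYP-D3(BJ)/def2-SVP in the gas phase for the 4-pyridyl member, 33.8 kcal/mol, is higher than that for the trifluoromethoxy member, 30.5 kcal/mol.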